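Reaction as drawn, ethyl member: `C[N-:1][N+:4]#[C:2]C(F)(F)F.CC[CH:8]=[C:5](C)C>>CC[C@H:8]1[N:1](C)[N:4]=[C:2](C(F)(F)F)[C:5]1(C)C`. The dipole `C[N-:1][N+:4]#[C:2]C(F)(F)F` carries a methyl group on N1 and a trifluoromethyl group on C2. The alkene `CC[CH:8]=[C:5](C)C` has two methyl groups on C5 and an ethyl group on C8. Two bonds form, C2-C5 and N1-C8, and a five-membered ring closes. The one change: the cyanomethyl member uses `C[C:5](C)=[CH:8]CC#N`, with a cyanomethyl group on C8 in place of the ethyl group. The varied group therefore stands directly on an atom that gains a bond. The cyano group is joined to C8 through one methylene.

The forecaster judged the dipole electron-poor and expected the filled orbital of the alkene to be the one that matters. The forecaster reasoned that the two chains would differ in electronic effect alone. An ethyl group should raise that filled orbital as a weak donor, which should make the alkene a better partner. The cyano group should pull on the double bond through the methylene, and that pull should lower the filled orbital and raise the barrier. The forecaster expected the ethyl member to have the lower barrier, and it guessed a definite gap between the two.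

Unless the sentence names something else, read every energy as electronic energy at ωB97M-V/def2-TZVP on geometries from B3LYP-D3(BJ)/def2-SVP in the gas phase and every barrier as measured from the separated molecules. The blind forecast that the ethyl member would have the lower barrier does not hold: the barrier in electronic energy above the separated molecules at ωB97M-V/def2-TZVP//B3LYP-D3(BJ)/def2-SVP in the gas phase for the cyanomethyl member, 6.2 kcal/mol, is lower than that for the ethyl member, 8.1 kcal/mol. On the size of the gap, the blind forecast of 1.5 kcal/mol for the gap by which the ethyl member would lie below the other, both barriers taken in electronic energy above the separated molecules at ωB97M-V/def2-TZVP//B3LYP-D3(BJ)/def2-SVP in the gas phase, came out 3.4 kcal/mol too large.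

In the calculation, the barrier in electronic energy above the separated molecules at ωB97M-V/def2-TZVP//B3LYP-D3(BJ)/def2-SVP in the gas phase of the ethyl member lies 1.9 kcal/mol above that of the cyanomethyl member. A second pair of barriers: the barrier in electronic energy above the separated molecules at B3LYP-D3(BJ)/def2-SVP in the gas phase for the ethyl member, 2.4 kcal/mol, is higher than that for the cyanomethyl member, 0.1 kcal/mol.

Now the two transition states, taking the bonds one at a time. By bond order is meant the Wiberg bond order in the IAO basis, by charge the IAO charge, at B3LYP-D3(BJ)/def2-SVP. Each transition state has the reacting atoms in a ring of five atoms. N1-C8 is the bond to ask about now: it closes onto the carbon that carries the varied group. N1-C8 at the transition state of the cyanomethyl member, 2.43 Å, is shorter than that bond at the transition state of the ethyl member, 2.50 Å. C2-C5 closes at C5, the neighbour of C8. The optimised structures have lengths of 2.34 Å for C2-C5 and 2.50 Å for N1-C8 at the transition state of the ethyl member and lengths of 2.33 Å for C2-C5 and 2.43 Å for N1-C8 at the transition state of the cyanomethyl member. The two members are about the same in the C2-C5 distance, the charge on C2, the charge on N1, the charge on C5 and the charge on C8, all at the transition state. For the position along the path, the transition state is early in both members.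

The products are `CC[C@H]1N(C)N=C(C(F)(F)F)C1(C)C` and `CN1N=C(C(F)(F)F)C(C)(C)[C@H]1CC#N`. At that end of the path, the reaction energy in electronic energy between the separate, relaxed molecules of the two sides at ωB97M-V/def2-TZVP//B3LYP-D3(BJ)/def2-SVP in the gas phase for the cyanomethyl member, -74.4 kcal/mol, and that for the ethyl member, -74.6 kcal/mol, are about the same.

And the N1-C8 distance at the transition state, how does it go with the barrier?

In this pair the lower barrier in electronic energy above the separated molecules at ωB97M-V/def2-TZVP//B3LYP-D3(BJ)/def2-SVP in the gas phase goes with the shorter N1-C8 distance at the transition state.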